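A: How far does the barrier of this step differ from one level of theory to the next?

B: Begin with the groups around the reacting atoms, as drawn in `C[C@@H]1[C@@H](Sc2ccccc2)[C@@H:2]2[CH:3]=[N:7][C@H:6]1[N:5]=[N:4]2>>C[C@@H]1[C@@H](Sc2ccccc2)[CH:2]=[CH:3][N:7]=[CH:6]1.[N:4]#[N:5]`. C2 carries one hydrogen and is bonded to C3, N4 and the ring carbon that bears the phenylthio group. C6 carries one hydrogen and is bonded to N5, N7 and the ring carbon that bears the methyl group. Each of these two substituents stands next to a reacting atom, on a bridge of two carbons. C2 and C6 are linked by three bridges of two atoms each: C3 and N7, N4 and N5, and the two substituted carbons. Across the arrow, C2-N4 and N5-C6 break, and the nitrogen pair leaves as dinitrogen. C2-C3 rises to a double bond, C6-N7 rises to a double bond, N7-C3 drops to a single bond, and N4-N5 rises to a triple bond. The ring left behind has six atoms. The step drawn here, read from left to right, is a retro-Diels-Alder loss of dinitrogen from the bicyclic adduct of an azine and an alkene.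

Now to your question. The saddle point and the minima on both sides were optimised at B3LYP-D3(BJ)/def2-SVP, in the gas phase, and every other level here is a single point on those structures. How high is the barrier at each level? What lies between the two sides of the arrow at each level? One convention comes before any number: energies are given in electronic energy at B3LYP-D3(BJ)/def2-SVP in the gas phase, unless something else is named, and a barrier is counted from the reactant at its lowest located minimum.

Let us take the shifts ahead of the barriers, one functional after another and, within a functional, one basis set after another. The opening entry is this: set against B3LYP-D3(BJ)/def2-SVP, B3LYP/6-31G(d)//B3LYP-D3(BJ)/def2-SVP lowers the barrier, counted from the reactant at its lowest located minimum, by 1.3 kcal/mol, both in electronic energy in the gas phase. As for the dispersion term, at B3LYP-D3(BJ)/def2-SVP, in electronic energy, the D3(BJ) dispersion term moves the barrier, counted from the reactant at its lowest located minimum, by 0.8 kcal/mol, which counts as about the same. Two single points then share a functional and differ in basis set. With the first of them, set against B3LYP-D3(BJ)/def2-SVP, M06-2X/6-311+G(d,p)//B3LYP-D3(BJ)/def2-SVP raises the barrier, counted from the reactant at its lowest located minimum, by 1.2 kcal/mol, both in electronic energy in the gas phase. With the second, set against B3LYP-D3(BJ)/def2-SVP, M06-2X/def2-TZVP//B3LYP-D3(BJ)/def2-SVP moves the barrier, counted from the reactant at its lowest located minimum, by 0.8 kcal/mol, which counts as about the same, both in electronic energy in the gas phase. One level remains: set against B3LYP-D3(BJ)/def2-SVP, PBE0-D3(BJ)/def2-SVP//B3LYP-D3(BJ)/def2-SVP raises the barrier, counted from the reactant at its lowest located minimum, by 3.4 kcal/mol, both in electronic energy in the gas phase.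

Those are differences, and you asked about the barrier itself, so here it is in the same order of levels. Keeping the structures of the saddle point and of the minima on both sides as B3LYP-D3(BJ)/def2-SVP gave them, the barrier in electronic energy above the reactant at its lowest located minimum in the gas phase is 7.9 kcal/mol at B3LYP-D3(BJ)/def2-SVP, 6.6 kcal/mol at B3LYP/6-31G(d), 7.1 kcal/mol at B3LYP/def2-SVP, 9.0 kcal/mol at M06-2X/6-311+G(d,p), 8.6 kcal/mol at M06-2X/def2-TZVP and 11.3 kcal/mol at PBE0-D3(BJ)/def2-SVP.

Now the two ends of the step, the bicyclic compound on the left and the six-membered ring with dinitrogen on the right. At the level of the optimisation, the step carries a reaction energy of -31.4 kcal/mol in electronic energy between the separate, relaxed molecules of the two sides at B3LYP-D3(BJ)/def2-SVP in the gas phase. The single points begin with a reaction energy of -36.5 kcal/mol in electronic energy between the separate, relaxed molecules of the two sides at B3LYP/6-31G(d)//B3LYP-D3(BJ)/def2-SVP in the gas phase, and next to it stands a reaction energy of -37.9 kcal/mol in electronic energy between the separate, relaxed molecules of the two sides at B3LYP/def2-SVP//B3LYP-D3(BJ)/def2-SVP in the gas phase. The pair that shares a functional gives a reaction energy of -35.7 kcal/mol in electronic energy between the separate, relaxed molecules of the two sides at M06-2X/6-311+G(d,p)//B3LYP-D3(BJ)/def2-SVP in the gas phase and a reaction energy of -37.7 kcal/mol in electronic energy between the separate, relaxed molecules of the two sides at M06-2X/def2-TZVP//B3LYP-D3(BJ)/def2-SVP in the gas phase. The remaining single point gives a reaction energy of -23.3 kcal/mol in electronic energy between the separate, relaxed molecules of the two sides at PBE0-D3(BJ)/def2-SVP//B3LYP-D3(BJ)/def2-SVP in the gas phase.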